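`COC(=O)C[N+:1](=[CH2:6])[O-:4].C/[CH:8]=[CH:7]/C=O`

Two bonds have to be made: C6-C7 forms and O4-C8 forms. No bond is broken outright. The partners are `COC(=O)C[N+:1](=[CH2:6])[O-:4]` and `C/[CH:8]=[CH:7]/C=O`, and the ring they build is that of `COC(=O)C[N:1]1[CH2:6][C@@H:7](C=O)[C@H:8](C)[O:4]1`.

What do the drawn structures say about the atoms involved? In the one partner, N1 carries a formal positive charge and O4 a formal negative charge. C6 is a methylene end, joined to N1 by a double bond. In the other partner, C7 and C8 are the two carbons of a double bond. C7 bears the aldehyde group and C8 bears a methyl group. In the product, C6-N1 drops to a single bond and C7-C8 drops to a single bond. The formal charges on N1 and O4 are gone, and the new ring has five members: N1, C6, C7, C8 and O4.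

Three questions are open. How high is the climb? Where on the path does the transition state lie? Do the bonds change in one go or in separate stages?

Conventions come before any number. Here energies are given in electronic energy at B3LYP-D3(BJ)/def2-SVP in the gas phase, unless something else is named, and a barrier is counted from the complex of the two partners. Also, the bond orders are of Wiberg's kind, in the IAO basis and the charges are IAO charges.

Where do the four atoms of the two new bonds stand near the reactant end of the path? In the calculation, 3% into the stretch of the path in which the bonds change, the electronic energy at B3LYP-D3(BJ)/def2-SVP in the gas phase stands at 3.0 kcal/mol above the complex of the two partners; C6-C7 is 2.82 Å long (bond order 0.05), O4-C8 is 2.43 Å long (0.09).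

How is the path shaped as a whole? The computed bond orders show that along the path the bonds change in one stage. For each new bond there is also a mark of its own on the path: C6-C7 is half changed at 62% of the stretch of the path in which the bonds change, and O4-C8 is half changed at 55% of that stretch.

Where is the top of the path? According to the calculation, the transition state comes at 51% of that stretch. The reacting atoms form a ring of five atoms there, in the endo arrangement, with the aldehyde carbonyl group s-trans to the C7-C8 double bond. As to its character, judged by how far the bond changes have come, the transition state is central.

How high is that top? The path's own level gives a barrier in electronic energy above the complex of the two partners at B3LYP-D3(BJ)/def2-SVP in the gas phase that comes to 11.8 kcal/mol. A second energy evaluation on the same geometries yields a barrier in electronic energy above the complex of the two partners at ωB97M-V/def2-TZVP//B3LYP-D3(BJ)/def2-SVP in the gas phase that comes to 14.4 kcal/mol.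

What remains to look at is the product end, where the two contacts have become bonds of the ring and the energy can be read against the same zero. There, 97% into the stretch of the path in which the bonds change, the electronic energy at B3LYP-D3(BJ)/def2-SVP in the gas phase stands at 13.1 kcal/mol below the complex of the two partners; C6-C7 is 1.67 Å long (bond order 0.89), O4-C8 is 1.51 Å long (0.88).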